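`O=c1o[cH:8][cH:9][cH:4][c:2]1C(F)(F)F.CO[C:6]#[C:1]C>>CO[C:6]1=[C:1](C)[C@@H:8]2OC(=O)[C@@:2]1(C(F)(F)F)[CH:4]=[CH:9]2`

`CO[c:2]1c(=O)o[cH:8][cH:9][cH:4]1.CO[C:6]#[C:1]C>>CO[C@@:2]12C(=O)O[C@@H:8]([CH:9]=[CH:4]1)[C:1](C)=[C:6]2OC`

One class holds both reactions shown: taken from left to right as drawn, either one is a Diels-Alder reaction of a 2-pyrone with an alkyne.

Same in both: the left-hand side holds the alkyne, with a methyl group on C1 and a methoxy group on C6, and a pyrone whose ring runs through C2, C4, C9, C8, the ring oxygen and the carbonyl carbon. The right-hand side is one bridged bicyclic molecule. C2-C6 and C8-C1 form, and no bond is gone. C6-C1, a triple bond on the left, is a double bond on the right. C4-C9 rises to a double bond, and C2-C4 and C9-C8 each drop to a single bond. Three bridges now span C2 and C8: the carbonyl carbon with the ring oxygen, C4 with C9, and C6 with C1.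

The one group that is changed sits on C2: a trifluoromethyl group in the trifluoromethyl member, a methoxy group in the methoxy member. Careful with that second one: its left-hand side has two methoxy groups, and the one on C6 belongs to the alkyne. On the left, C2 is a pyrone ring carbon bonded to the changed group, the carbonyl carbon and C4. On the right, the group stands on C2 still, and C2 also carries C6. On each side, then, the changed group stands directly on an atom whose bonds change, at one end of C2-C6.

For both members the reaction energy is taken between the separate, relaxed molecules of the two sides, right-hand side less left-hand side; only the level changes; the reaction energies stay electronic and in the gas phase; lower means further towards the negative; at 1.0 kcal/mol or less apart, two reaction energies are too close to call; the structures of reactants and products were optimised once, at B3LYP-D3(BJ)/def2-SVP, and both levels use them.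

Taken at B3LYP-D3(BJ)/def2-SVP, the reaction energy is -41.8 kcal/mol in the trifluoromethyl member's case and -39.7 kcal/mol in the methoxy member's; the trifluoromethyl member's reaction energy is the lower of the two, by 2.1 kcal/mol.

The trifluoromethyl member has a reaction energy of -33.8 kcal/mol at B3LYP-D3(BJ)/def2-TZVP, the methoxy member one of -32.0 kcal/mol: a difference of 1.8 kcal/mol, and the trifluoromethyl member lies lower.

Run the methoxy member's reaction forwards and the trifluoromethyl member's backwards, on paper: the energy of that exchange is the methoxy member's reaction energy less the trifluoromethyl member's.

From B3LYP-D3(BJ)/def2-SVP to B3LYP-D3(BJ)/def2-TZVP, +8.0 kcal/mol is the shift of the trifluoromethyl member's reaction energy and +7.7 kcal/mol that of the methoxy member's; the difference was +2.1 kcal/mol and becomes +1.8 kcal/mol: a change of 0.3 kcal/mol.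

The count for this class covers 533 pairs built from 315 reactions: the median sizes are 7.0 kcal/mol for the shift of a reaction energy and 0.5 kcal/mol for the change of a difference; in eight pairs out of ten the change stays at 1.0 kcal/mol or less; for the 414 pairs that can be ranked at B3LYP-D3(BJ)/def2-SVP, the ranking at B3LYP-D3(BJ)/def2-TZVP is the same in 377, reversed in none and too close to call in 37; this pair is part of that count.

For one more pair from the class, the difference at B3LYP-D3(BJ)/def2-SVP serves as the estimate at B3LYP-D3(BJ)/def2-TZVP, to within 1.0 kcal/mol eight times out of ten; the ranking is kept in 377 of 414 ranked pairs; one reaction energy alone shifts by 7.0 kcal/mol in the median, at least double the 0.5 kcal/mol of a difference; the counts compare one setting with the other and give no verdict on either level.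

Held against that rule, this pair's difference changes by 0.3 kcal/mol, within the rule's 1.0 kcal/mol; at B3LYP-D3(BJ)/def2-SVP as at B3LYP-D3(BJ)/def2-TZVP, the lower reaction energy belongs to the trifluoromethyl member.

How often such an estimate holds was counted on some computed cases of the class; for further cases it may hold less often.

On the same geometries the more reliable ωB97M-V/def2-TZVP gives reaction energies of -44.8 kcal/mol for the trifluoromethyl member and -42.9 kcal/mol for the methoxy member.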